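First thought on seeing the two structures: the forecaster reasoned that an unactivated aldehyde would be a poor dienophile. Here is the step as drawn, for my own later use: `Cl[C:3]1=[CH:2][CH:7]=[CH:8]C1.c1coc(C[CH:4]=[O:9])n1>>Cl[C@@:3]12C[C@@H:8]([CH:7]=[CH:2]1)[O:9][C@@H:4]2Cc1ncco1`. As drawn, from left to right, this step is a hetero-Diels-Alder reaction of a diene with a heterodienophile. Partner A is `Cl[C:3]1=[CH:2][CH:7]=[CH:8]C1`, which bears C2, C3, C7 and C8, and partner B is `[O:9]=[CH:4]Cc1ncco1`, which bears C4 and O9.

Reading the drawing: partner A is a five-membered carbon ring with chlorine on C3, double bonds at C3-C2 and C7-C8, and a methylene carbon closing the ring between C3 and C8. Partner B is an aldehyde. C4 is its carbonyl carbon, O9 is its oxygen, and a methylene group links C4 to an oxazole ring. Two bonds form: C3-C4 and C8-O9. C2-C7 rises to a double bond, while C3-C2, C7-C8 and C4-O9 each drop to a single bond. The old methylene carbon ends up as a one-carbon bridge between C3 and C8. The path studied here is the exo one, and the reacting atoms make a ring of six atoms at the transition state.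

The forecaster expected a barrier above that of an activated all-carbon cycloaddition. It reasoned that the polar carbonyl would draw C3 toward the electrophilic C4 first. The C8-O9 distance should stay the longer of the two forming distances at the saddle point. It reasoned that a carbon-oxygen single bond would end up shorter than a carbon-carbon one. The forecaster concluded that the transition state as a whole would sit near the middle of the path.

Now the calculation, one item at a time. The path runs in one stage, and the saddle point has a single imaginary frequency of 555i cm-1. Looking at that mode, of the stretching of the two forming bonds in the imaginary mode, C3-C4 makes up 69%.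

Start with the carbon-carbon contact. The optimised structure has C3-C4 measuring 2.01 Å at the transition state. The forecast of 2.05 Å for C3-C4 proved 0.04 Å too long, which counts as a hit. Over at the oxygen, the geometry shows C8-O9 measuring 2.03 Å, and the forecast of 2.30 Å for C8-O9 proved 0.27 Å too long. For comparison, the finished product has C3-C4 measuring 1.58 Å at the product end of the path and C8-O9 measuring 1.46 Å.

Lengths alone leave open how much bonding exists at the saddle point. Bond orders are Wiberg bond orders in the IAO basis and charges are IAO charges, at B3LYP-D3(BJ)/def2-SVP. The two new contacts carry a bond order of 0.50 for C3-C4 at the transition state and a bond order of 0.37 for C8-O9. Around the old ring, the computed structure has a bond order of 1.51 for C2-C7, a bond order of 1.29 for C3-C2 and a bond order of 1.36 for C7-C8, and the carbonyl stands at a bond order of 1.39 for C4-O9. Next, how far have the new bonds come? C3-C4 has covered 53% of the way to its product bond order, and C8-O9 has covered 40% of the way to its product bond order. The two forming bonds have made 47% of their change in bond order on average, with a synchronicity of 0.86 at the transition state. The blind forecast that the transition state would be central holds: this is a central transition state.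

Next, the electrons. Partner A has given up 0.24 e of charge at the transition state, and partner B has taken up 0.24 e of charge at the transition state. Two atoms worth writing down are C8, where I note C8 with a charge of -0.13 e at the reactant end of the path beside C8 with a charge of 0.02 e at the transition state, and O9, where I note O9 with a charge of -0.37 e at the reactant end of the path beside O9 with a charge of -0.47 e at the transition state. Then the frontier orbitals of the separate molecules. Partner A brings the HOMO of partner A at -6.0 eV at B3LYP-D3(BJ)/def2-SVP and the LUMO of partner A at -0.9 eV at B3LYP-D3(BJ)/def2-SVP. Partner B brings the HOMO of partner B at -6.8 eV at B3LYP-D3(BJ)/def2-SVP and the LUMO of partner B at -1.0 eV at B3LYP-D3(BJ)/def2-SVP. Pairing them across the two molecules, the gap from the HOMO of partner B to the LUMO of partner A at B3LYP-D3(BJ)/def2-SVP, 5.9 eV, is larger than the gap from the HOMO of partner A to the LUMO of partner B at B3LYP-D3(BJ)/def2-SVP, 5.0 eV.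

Energies come last. Unless something else is named, barriers are counted from the separated molecules and given in electronic energy, in the gas phase, at ωB97M-V/def2-TZVP//B3LYP-D3(BJ)/def2-SVP. For the whole step the calculation has a reaction energy of -13.7 kcal/mol between the separate, relaxed molecules of the two sides, in electronic energy at ωB97M-V/def2-TZVP//B3LYP-D3(BJ)/def2-SVP in the gas phase. The cost of reaching the saddle point can be split by molecule: the electronic distortion energy of partner A at B3LYP-D3(BJ)/def2-SVP in the gas phase, 25.6 kcal/mol, is larger than that of partner B, 17.0 kcal/mol. Set against that stands an electronic interaction energy of -27.4 kcal/mol between the two distorted partners at the transition state at B3LYP-D3(BJ)/def2-SVP in the gas phase. The 25.6 kcal/mol of electronic energy to distort partner A, the 17.0 kcal/mol of electronic energy to distort partner B and the electronic interaction energy of -27.4 kcal/mol between them add up to the barrier of 15.2 kcal/mol in electronic energy above the separated molecules at B3LYP-D3(BJ)/def2-SVP in the gas phase. The climb itself comes out as a 20.6 kcal/mol barrier above the separated molecules, in electronic energy at ωB97M-V/def2-TZVP//B3LYP-D3(BJ)/def2-SVP in the gas phase. The blind forecast of 27.0 kcal/mol for the barrier in electronic energy above the separated molecules at ωB97M-V/def2-TZVP//B3LYP-D3(BJ)/def2-SVP in the gas phase proved 6.4 kcal/mol too high.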